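Groups at the reacting atoms, read straight off the drawing: `N#C[C:10]1=[C:2](C#N)[C@:3]2(c3ccc(Cl)cc3)[CH:8]=[CH:7][C@H:1]1[CH2:6][CH2:4]2>>N#C[c:10]1[c:2](C#N)[c:3](-c2ccc(Cl)cc2)[cH:8][cH:7][cH:1]1.[CH2:6]=[CH2:4]`. The step drawn here, read from left to right, is a retro-Diels-Alder loss of an alkene from a bicyclooctadiene to an arene.

Start at the two bridgehead carbons, C3 and C1. C3 carries the para-chlorophenyl group and is bonded to four carbons. C1 carries one hydrogen. Three two-carbon bridges join these bridgeheads. One bridge is C2 and C10, joined by a double bond, with a cyano group on each; C2 is bonded to C3, and C10 to C1. So the bridgehead with the aryl group has a cyano-bearing alkene carbon as a neighbour, and so does the bridgehead with the hydrogen. The second bridge is C8 and C7, also joined by a double bond, with one hydrogen on each; C8 is bonded to C3, and C7 to C1. The third bridge is C4 and C6, two methylene carbons joined by a single bond, with no substituent on either; C4 is bonded to C3, and C6 to C1.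

C1, C10, C2, C3, C8 and C7 make up a six-membered ring, and the methylene bridge links C3 and C1 across it.

Now the bonds. C3-C4 breaks and C1-C6 breaks, in the same step. C6-C4 rises to a double bond, and those two carbons end up as ethene, `C=C`. Inside the six-membered ring, C3-C2, C3-C8, C10-C1 and C1-C7, all drawn single in the reactant, gain double-bond character. C2-C10 and C7-C8, drawn double in the reactant, become ring bonds of the arene.

New in `N#C[c:10]1[cH:1][cH:7][cH:8][c:3](-c2ccc(Cl)cc2)[c:2]1C#N` is that arene ring, with cyano groups on neighbouring C10 and C2, the para-chlorophenyl group on C3, and one hydrogen each on C8, C7 and C1.

In this class one molecule passes through the saddle point; level, geometries and harmonic frequencies: B3LYP-D3(BJ)/def2-SVP; an ideal gas, 298.15 K, 1 atm; barriers count from the reactant at its lowest located minimum. The Gibbs free energy of activation is the electronic barrier plus the changes in zero-point energy and thermal enthalpy, plus the entropy term, which is minus the temperature times the change in entropy. 28.2 kcal/mol in electronic energy, 25.2 kcal/mol in free energy: a correction of -3.0 kcal/mol. The entropy term alone comes to -0.7 kcal/mol: a single molecule keeps its translation and nearly all its rotation on the way to the saddle point. 113 reactions counted for the class: a median correction of -3.0 kcal/mol, four in five between -3.4 kcal/mol and -2.7 kcal/mol; here it lies inside that range. Taking 3.0 kcal/mol off the electronic barrier of each of these reactions gave the one in free energy to within 0.4 kcal/mol in at least four cases in five: the margin to keep. For this reaction the median correction gives 25.2 kcal/mol, the computed barrier 25.2 kcal/mol: a gap of 0.0 kcal/mol, inside the margin.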